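Start with the drawing and ask what sits on or next to the reacting atoms: `Br[c:9]1[cH:3][cH:7]o[cH:4]1.C1CC1[CH:6]=[O:2]>>Br[C:9]1=[CH:3][C@H:7]2O[C@@H:4]1[O:2][C@@H:6]2C1CC1`. The step drawn here, read from left to right, is a hetero-Diels-Alder reaction of a diene with a heterodienophile. Which molecule is which? The diene is `Br[c:9]1[cH:3][cH:7]o[cH:4]1`, a furan: a five-membered ring of four carbons and one oxygen, with a bromine on C9. The heterodienophile is `[O:2]=[CH:6]C1CC1`, an aldehyde. Its carbon, C6, bears a hydrogen and a cyclopropyl ring, and its oxygen is O2.

Where are the ends of the diene? Walk around the ring from the ring oxygen: C4, C9, C3, C7, and back to that oxygen. C4 and C7 are the two carbons bonded to the ring oxygen, and each has one hydrogen. The bromine-bearing C9 stands right beside C4, while C3, with its hydrogen, stands beside C7.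

Which bonds change? Two bonds form. C7-C6 forms between one end of the diene and the aldehyde carbon, and C4-O2 forms between the other end and the aldehyde oxygen. Within the furan ring, C3-C9 rises to a double bond, C7-C3 drops to a single bond, and C9-C4 drops to a single bond. In the aldehyde, C6-O2 drops to a single bond.

What is new in `Br[C:9]1=[CH:3][C@H:7]2O[C@@H:4]1[O:2][C@@H:6]2C1CC1`? It is bicyclic, and the old ring oxygen now bridges C4 and C7. C4 carries two oxygens, the ring oxygen and O2, and C6 carries O2, C7, its hydrogen and the cyclopropyl ring. The bromine stays on C9, now an alkene carbon.

Barriers from the separated molecules, in electronic energy, in the gas phase, on geometries optimised at B3LYP-D3(BJ)/def2-SVP. This step's barrier reads 27.4 kcal/mol at B3LYP-D3(BJ)/def2-SVP and 28.2 kcal/mol at ωB97M-V/def2-TZVP, a move by +0.8 kcal/mol. That move has a median of +5.2 kcal/mol in its class (638 steps computed alike) and runs from +1.3 kcal/mol to +9.4 kcal/mol in eight of ten: this step lies under the lower end of that span. What to allow for on a next step of this class computed alike: 4.2 kcal/mol around the barrier at B3LYP-D3(BJ)/def2-SVP with the class's median added, as in eight of ten or more of these steps. Held against this step: the sum, 32.6 kcal/mol, lies 4.4 kcal/mol from the barrier at ωB97M-V/def2-TZVP, 28.2 kcal/mol: outside the allowance.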